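The forecaster pictured a bridge on seeing `[C@H]1(n2[c:4](=[O:1])[nH:3]c3ncc(NC(C)=O)cc3c2=O)CC[C@H](C(C)(C)C)CC1.C[OH:9]>>[C@H]1(C(C)(C)C)CC[C@@H](CC1)n1c(c2c(ncc(c2)NC(C)=O)[n:3][c:4]1[OH:1])=O.C[OH:9]`. What happens here is a proton shift from a nitrogen to the oxygen of the carbonyl group beside it, with methanol carrying the proton. The forecaster was given the structures, the changing bonds, the method and the questions, and no number.

What does each side hold? In the reactants N3 bears H3, O9 bears H9, and O1 is the carbonyl oxygen on C4. In the products O1 bears the former H9 and O9 bears the former H3, while N3 carries no hydrogen.

What should the bridge do? The forecaster assumed that the methanol would span N3 and O1. It expected one concerted double proton shift, somewhat asynchronous.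

How high should the barrier be? The forecaster reasoned that a direct shift from N3 to O1 would be costly. It expected a relay through one protic molecule to ease that cost by allowing nearly linear proton transfers. The forecaster judged that the fused electron-poor pyridine ring would make the N3 proton more acidic and would ease the transfer slightly. The forecaster inferred one figure for the barrier from these points.

What should the transition state look like? The forecaster reasoned that the step should be uphill because a strong carbonyl would be given up. It concluded that the transition state should be product-like. It expected H3 to lie past the midpoint between N3 and O9, with N3-H3 stretched and H3-O9 formed. The forecaster reasoned that oxygen would hold the shared proton at a shorter distance than nitrogen.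

Now the calculation. Behind structures and energies stands a neural network potential, OrbMol v2. The potential stands in for ωB97M-V/def2-TZVPD. A small network taught on like steps at the potential's target DFT level adjusted the electronic energies and left the geometries unchanged. Gas-phase electronic energy is meant, measured from the partners' complex.

What do the energies come to? This step carries a 10.4 kcal/mol reaction energy between the minima at either end, where the products remain together as one complex. For the climb to the saddle point, the calculation finds an 18.7 kcal/mol barrier. The blind guess of 22.0 kcal/mol for the barrier lay 3.3 kcal/mol too high. Only one starting conformer and arrangement of the partners was followed.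

How do the two oxygens share H9? GFN2-xTB provided the bond orders, of Wiberg's kind. The saddle point shows an O1-H9 length of 1.23 Å in the transition structure and an H9-O9 distance of 1.19 Å at the saddle point. The same proton appears with O1-H9 with a bond order of 0.38 and H9-O9 with a bond order of 0.45.

What of the bonds between the two proton sites? The computed structure has N3-C4 with a bond order of 1.34 and C4-O1 with a bond order of 1.34.

What remains is H3, the proton on N3 in the reactants. Its two bonds show N3-H3 with a bond order of 0.34 at the saddle point and H3-O9 with a bond order of 0.52.

How long are those two bonds? The nitrogen side has N3-H3 measuring 1.02 Å at the start of the path and an N3-H3 distance of 1.34 Å in the transition structure. The forecast of 1.29 Å for N3-H3 turned out 0.05 Å too short.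

The methanol side has an H3-O9 distance of 0.98 Å at the product end and an H3-O9 distance of 1.16 Å at the transition state. The forecast of 1.21 Å for H3-O9 turned out 0.05 Å too long. Zero-point energy is not part of the electronic energies, while a hydrogen moves in this step.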